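I start with what the forecaster had in hand. It had the drawn structures, the list of bonds that change, and the question. It had no length, no energy, no charge from any calculation. I will read the same drawings before I look at anything else.

The reaction is `C[C:1]#[N+:5][CH2-:6].C[C:3]#[C:9]Br>>C[C:1]1=[N:5][CH2:6][C:3](C)=[C:9]1Br`. Two molecules go in, one ring comes out. To name them: partner A is `[CH2-:6][N+:5]#[C:1]C`, which bears C1, N5 and C6, and partner B is `C[C:3]#[C:9]Br`, which bears C3 and C9. In partner A, C1 carries a methyl group and is drawn with a triple bond to N5. N5 has the formal positive charge. C6 is a methylene end with the formal negative charge. In partner B, C3 carries a methyl group and C9 carries the bromine. C1-C9 forms. C6-C3 forms. The product `CC1=NCC(C)=C1Br` is a five-membered ring.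

Now the forecaster's line of thought. The forecaster reasoned that partner A is a very reactive, nucleophilic species with its frontier density mainly on the methylene end, but was probably mistaken about the end, as such a nitrile ylide usually has its larger HOMO coefficient on the nitrile carbon, C1. It thought that bromine should make partner B a somewhat readier taker of electrons. It reasoned that an attack of C6 on C3 would leave the developing negative character on the bromine-bearing carbon, where the halogen could steady it. The methyl group on C3 was expected to be no obstacle. From this the forecaster concluded that C6-C3 should be the tighter contact at the transition state. C1-C9 was expected to be the more open one, since the forecaster judged C1 the weaker nucleophilic end, on the same probably mistaken premise, and thought that partner A would have to bend before that bond could close. On the barrier, the forecaster argued that a reactive partner A, a mildly helped partner B and a strong release of heat should keep the climb small. It expected the methyl groups and the joining of two molecules into one to add somewhat to the enthalpy cost. With a strong release of heat and long contacts, the forecaster pictured an early transition state.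

I turn to the optimised saddle point, bond by bond. I take the contact at the bromine-bearing carbon as my starting point. The geometry has C1-C9 at 2.41 Å at the transition state. On that distance, the forecast of 2.65 Å for C1-C9 is 0.24 Å longer than the calculated value. For scale, the same pair of atoms ends as C1-C9 at 1.48 Å at the product end of the path.

Next the methylene end. The saddle point shows C6-C3 at 2.72 Å at the transition state. The forecast of 2.25 Å for C6-C3 is 0.47 Å shorter than the calculated value. In the finished ring I find C6-C3 at 1.51 Å at the product end of the path. Set side by side, C6-C3 at the transition state, 2.72 Å, is longer than C1-C9, 2.41 Å. The forecast that C6-C3 would be the tighter contact does not hold.

Lengths are one measure. Bond orders are another, and I need a convention for them: by bond order is meant the Wiberg bond order in the IAO basis, by charge the IAO charge, at B3LYP-D3(BJ)/def2-SVP. With that fixed, the bond order of C1-C9 at the transition state, 0.19, and that of C6-C3, 0.15, are about the same. In terms of progress, on average the two forming bonds stand at 16% of their change in bond order at the transition state. The old multiple bond of partner B keeps a bond order of 2.60 for C9-C3. Electrons have moved between the molecules as well: partner A has given up 0.15 e of charge at the transition state.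

What does it cost to get there? A convention for the energies comes in here: barriers are counted from the separated molecules; unless something else is named they are given in enthalpy, in the gas phase, at ωB97M-V/def2-TZVP//B3LYP-D3(BJ)/def2-SVP. I split the electronic climb into its parts. Bending the molecules takes energy, and the electronic distortion energy of partner A at B3LYP-D3(BJ)/def2-SVP in the gas phase, 7.4 kcal/mol, and that of partner B, 8.3 kcal/mol, are about the same. Against that stands an electronic interaction energy of -9.7 kcal/mol between the two distorted partners at the transition state at B3LYP-D3(BJ)/def2-SVP in the gas phase. What remains is a barrier in electronic energy above the separated molecules at B3LYP-D3(BJ)/def2-SVP in the gas phase that comes to 6.1 kcal/mol.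

The other end of the path matters too. The ring closure comes with a reaction energy in enthalpy between the separate, relaxed molecules of the two sides at ωB97M-V/def2-TZVP//B3LYP-D3(BJ)/def2-SVP in the gas phase that comes to -99.7 kcal/mol.

Now the number that was asked for. The calculation arrives at a barrier in enthalpy above the separated molecules at ωB97M-V/def2-TZVP//B3LYP-D3(BJ)/def2-SVP in the gas phase that comes to 9.5 kcal/mol. Against this figure, the blind forecast of 9.5 kcal/mol for the barrier in enthalpy above the separated molecules at ωB97M-V/def2-TZVP//B3LYP-D3(BJ)/def2-SVP in the gas phase is exactly the calculated value and counts as a hit.

One question is left, where the saddle point sits on the way from reactants to product. As to its place, the blind forecast that the transition state would be early holds: the transition state is early.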